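Question: which bonds are made and broken in `C[C:4]1=[C:7](c2ccccn2)[N:8](C)[C:9](=[O:3])[C:5]1=O>>C[C:4](/[C:7](c1ccccn1)=[N:8]/C)=[C:5]=O.[C-:9]#[O+:3]`, and how large is the barrier of this step in two kinds of calculation?

The step drawn here, read from left to right, is a loss of carbon monoxide from a pyrrole-2,3-dione to an imidoylketene.

Two bonds break, N8-C9 and C9-C5, and no bond forms between atoms that were apart; the four other changes are changes of bond order. The reactant holds a five-membered ring that runs through C4, C7, N8, C9 and C5 and closes back on C4. C9 and C5 are neighbours in that ring, and both are carbonyl carbons: C9 bears O3, and C5 bears an unlabelled oxygen. C4 and C7 share the ring's carbon-carbon double bond. C4 bears a methyl group. C7 bears a pyridine ring, joined through the carbon next to the pyridine nitrogen. N8 is bonded to C7, to C9 and to the carbon of its own methyl group.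

Both breaking bonds end at C9, so that atom leaves the ring with O3 as carbon monoxide. C9-O3 is a triple bond in that molecule, drawn with a formal negative charge on C9 and a formal positive charge on O3. The organic product is an open chain. N8-C7 rises to a double bond, which gives the imine unit, and N8 now has two bonded neighbours. C5-C4 rises to a double bond, which gives the ketene unit, with C5 doubly bonded to both C4 and its oxygen. C4-C7 drops to a single bond and links the two units.

Counted from the reactant at its lowest located minimum: electronic energies, gas phase, geometries from B3LYP-D3(BJ)/def2-SVP throughout.

This step's barrier is 52.2 kcal/mol at B3LYP-D3(BJ)/def2-SVP and 46.4 kcal/mol at B3LYP-D3(BJ)/def2-TZVP: it moves by -5.8 kcal/mol.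

The class's own record, 84 steps computed alike: a median move of -4.9 kcal/mol, eight of ten from -5.8 kcal/mol to -4.6 kcal/mol: this step lies at the lower edge of that span.

Add the class's median to a barrier at B3LYP-D3(BJ)/def2-SVP: in eight of ten or more of these steps the sum lay within 0.9 kcal/mol of the barrier at B3LYP-D3(BJ)/def2-TZVP; on a next step of the class allow for as much.

On this step itself 52.2 kcal/mol with the median added gives 47.3 kcal/mol, 0.9 kcal/mol from the 46.4 kcal/mol at B3LYP-D3(BJ)/def2-TZVP: within that allowance.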